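Start with what sits where in `c1coc(-[c:5]2[c:12]([O:8][CH2:2][CH:1]=[CH2:9])[cH:13][cH:7][cH:10][cH:4]2)c1>>c1coc([C@:5]2([CH2:9][CH:1]=[CH2:2])[C:12](=[O:8])[CH:13]=[CH:7][CH:10]=[CH:4]2)c1`. C12 of the benzene ring carries the oxygen O8, and O8 carries the allyl chain C2, C1, C9, whose double bond is C1-C9. Right beside C12, ring carbon C5 carries a furan ring. As drawn, from left to right, this step is a Claisen-type [3,3]-sigmatropic rearrangement of an allyl vinyl or allyl aryl ether, sulfide or amine.

What has to change? C5-C9 forms and O8-C2 breaks. C12-O8 rises to a double bond, C2-C1 rises to a double bond, and C1-C9 drops to a single bond. The six-membered ring pays for this: C13-C7 and C10-C4 gain double-bond character, while C5-C12, C4-C5 and C12-C13 drop to single bonds.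

What barrier would you expect from the drawing alone? The forecaster reasoned that the cost would lie in the partial loss of the benzene ring's stabilisation and in the bond reorganisation itself. The forecaster thought that the furan ring would get in the way of C9 and push the barrier upward. The forecaster judged that a carbonyl double bond and a carbon-carbon single bond would be gained against the ring's stabilisation and a carbon-oxygen single bond. It expected a downhill step with the lost conjugation between the two rings trimming the gain.

How high is the climb? What follows is electronic energy at ωB97M-V/def2-TZVP on geometries from B3LYP-D3(BJ)/def2-SVP in the gas phase, with each barrier counted from the reactant at its lowest located minimum, wherever nothing else is named. The saddle point shows a barrier of 39.0 kcal/mol in electronic energy above the reactant at its lowest located minimum at ωB97M-V/def2-TZVP//B3LYP-D3(BJ)/def2-SVP in the gas phase. The blind forecast of 32.0 kcal/mol for the barrier in electronic energy above the reactant at its lowest located minimum at ωB97M-V/def2-TZVP//B3LYP-D3(BJ)/def2-SVP in the gas phase lies 7.0 kcal/mol under the calculated value.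

Now change the kind of energy and watch the same saddle point. Next comes a barrier of 37.1 kcal/mol in electronic energy with zero-point energy above the reactant at its lowest located minimum at ωB97M-V/def2-TZVP//B3LYP-D3(BJ)/def2-SVP in the gas phase. After that you meet a barrier of 36.8 kcal/mol in enthalpy above the reactant at its lowest located minimum at ωB97M-V/def2-TZVP//B3LYP-D3(BJ)/def2-SVP in the gas phase. Free energy offers a barrier of 38.2 kcal/mol in free energy (harmonic, 1 atm) above the reactant at its lowest located minimum at ωB97M-V/def2-TZVP//B3LYP-D3(BJ)/def2-SVP in the gas phase. Treat the low modes differently and you find a barrier of 37.7 kcal/mol in free energy (low modes after Grimme, 1 atm) above the reactant at its lowest located minimum at ωB97M-V/def2-TZVP//B3LYP-D3(BJ)/def2-SVP in the gas phase.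

What is left to choose? The standard state of a dissolved species' free energy is the fixed reference concentration at which that free energy is stated. The harmonic route then gives a barrier of 38.2 kcal/mol in free energy (harmonic, 1 M) above the reactant at its lowest located minimum at ωB97M-V/def2-TZVP//B3LYP-D3(BJ)/def2-SVP in the gas phase. The low-mode route gives a barrier of 37.7 kcal/mol in free energy (low modes after Grimme, 1 M) above the reactant at its lowest located minimum at ωB97M-V/def2-TZVP//B3LYP-D3(BJ)/def2-SVP in the gas phase.

How far does the method move the number? Keeping the structures of the saddle point and of the minima on both sides as B3LYP-D3(BJ)/def2-SVP gave them, the barrier in electronic energy above the reactant at its lowest located minimum in the gas phase is 32.6 kcal/mol at B3LYP-D3(BJ)/def2-SVP, 30.7 kcal/mol at B3LYP-D3(BJ)/def2-TZVP, 39.2 kcal/mol at ωB97X-D/def2-TZVP and 39.0 kcal/mol at ωB97M-V/def2-TZVP. Taken one at a time, with B3LYP-D3(BJ)/def2-SVP as the reference, B3LYP-D3(BJ)/def2-TZVP//B3LYP-D3(BJ)/def2-SVP gives a barrier, counted from the reactant at its lowest located minimum, that is 1.9 kcal/mol lower, in electronic energy in the gas phase. Meanwhile, with B3LYP-D3(BJ)/def2-SVP as the reference, ωB97X-D/def2-TZVP//B3LYP-D3(BJ)/def2-SVP gives a barrier, counted from the reactant at its lowest located minimum, that is 6.6 kcal/mol higher, in electronic energy in the gas phase.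

What does a continuum around the molecule do? The barrier, counted from the reactant at its lowest located minimum, moves by 0.8 kcal/mol on the way from the gas phase into a conductor-like polarizable continuum model of acetonitrile, at B3LYP-D3(BJ)/def2-SVP, in electronic energy: the two values count as about the same. Next, the barrier, counted from the reactant at its lowest located minimum, moves by 0.0 kcal/mol on the way from the gas phase into the SMD (solvation model based on density) continuum model of acetonitrile, at B3LYP-D3(BJ)/def2-SVP, in electronic energy: the two values count as about the same. Then, the barrier, counted from the reactant at its lowest located minimum, moves by 0.5 kcal/mol on the way from the gas phase into a conductor-like polarizable continuum model of toluene, at B3LYP-D3(BJ)/def2-SVP, in electronic energy: the two values count as about the same. And the barrier, counted from the reactant at its lowest located minimum, moves by 0.1 kcal/mol on the way from the gas phase into the SMD (solvation model based on density) continuum model of toluene, at B3LYP-D3(BJ)/def2-SVP, in electronic energy: the two values count as about the same.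

Where does the step lead? The path closes with a 14.3 kcal/mol reaction energy in electronic energy between the minima at the two ends of the path at ωB97M-V/def2-TZVP//B3LYP-D3(BJ)/def2-SVP in the gas phase. The same path also carries an 18.0 kcal/mol reaction energy in electronic energy between the minima at the two ends of the path at B3LYP-D3(BJ)/def2-SVP in the gas phase. The separate minima yield a 13.2 kcal/mol reaction energy in electronic energy between the reactant and the product, each at its lowest located minimum at ωB97M-V/def2-TZVP//B3LYP-D3(BJ)/def2-SVP in the gas phase. The blind forecast of -7.0 kcal/mol for the reaction energy in electronic energy between the reactant and the product, each at its lowest located minimum at ωB97M-V/def2-TZVP//B3LYP-D3(BJ)/def2-SVP in the gas phase lies 20.2 kcal/mol under the calculated value.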